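Start with the drawing: `C=C/[CH:3]=[C:7](c1ccncc1)\[CH:9]=[CH:8]/[CH3:1]>>C=C[CH2:3]/[C:7](c1ccncc1)=[CH:9]\[CH:8]=[CH2:1]`. On the left, C1 is the methyl carbon at one end of the chain; it carries H1 and is bonded to C8. C8 is joined to C9 by a double bond. C9 is bonded to C7, which bears a pyridine ring, attached through the ring carbon opposite the nitrogen. C7 is joined to C3 by a double bond, and C3 bears a vinyl group.

What changes on the way to the right-hand side? H1 leaves C1 and ends on C3: H1-C3 forms and H1-C1 breaks. C1-C8 rises to a double bond, C9-C7 rises to a double bond, C8-C9 drops to a single bond, and C7-C3 drops to a single bond. As drawn, from left to right, this step is a [1,5]-sigmatropic hydrogen shift.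

The saddle point of this step and the minima on both sides were optimised at B3LYP-D3(BJ)/def2-SVP in the gas phase; every other level here is a single point on those geometries. How high is the barrier for this hydrogen shift, and how far does the number differ from one level to the next? What does the energy of the step come to at each level?

What follows is electronic energy at B3LYP-D3(BJ)/def2-SVP in the gas phase, with each barrier counted from the reactant at its lowest located minimum, wherever nothing else is named. What does a change of basis set alone do? Set against B3LYP-D3(BJ)/def2-SVP, B3LYP-D3(BJ)/6-31G(d)//B3LYP-D3(BJ)/def2-SVP raises the barrier, counted from the reactant at its lowest located minimum, by 1.5 kcal/mol; both barriers are in electronic energy in the gas phase.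

Three levels remain, and they share one basis set while their functionals differ. Taken in turn, set against B3LYP-D3(BJ)/def2-SVP, M06-2X/def2-TZVP//B3LYP-D3(BJ)/def2-SVP raises the barrier, counted from the reactant at its lowest located minimum, by 3.3 kcal/mol; both barriers are in electronic energy in the gas phase. Next in line, set against B3LYP-D3(BJ)/def2-SVP, PBE0-D3(BJ)/def2-TZVP//B3LYP-D3(BJ)/def2-SVP moves the barrier, counted from the reactant at its lowest located minimum, by 1.0 kcal/mol: the two values count as about the same; both barriers are in electronic energy in the gas phase. For the remaining level, set against B3LYP-D3(BJ)/def2-SVP, ωB97M-V/def2-TZVP//B3LYP-D3(BJ)/def2-SVP raises the barrier, counted from the reactant at its lowest located minimum, by 3.1 kcal/mol; both barriers are in electronic energy in the gas phase.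

How high, then, does the barrier stand at each level? Level after level on the same structures (the saddle point and the minima on both sides, from B3LYP-D3(BJ)/def2-SVP), the barrier in electronic energy above the reactant at its lowest located minimum in the gas phase reads 37.8 kcal/mol at B3LYP-D3(BJ)/def2-SVP, 39.3 kcal/mol at B3LYP-D3(BJ)/6-31G(d), 41.1 kcal/mol at M06-2X/def2-TZVP, 36.8 kcal/mol at PBE0-D3(BJ)/def2-TZVP and 40.9 kcal/mol at ωB97M-V/def2-TZVP.

Now the two ends of the step. For the step as a whole the calculation has a reaction energy of 5.2 kcal/mol between the reactant and the product, each at its lowest located minimum, in electronic energy at B3LYP-D3(BJ)/def2-SVP in the gas phase. The change of basis set brings a reaction energy of 5.5 kcal/mol between the reactant and the product, each at its lowest located minimum, in electronic energy at B3LYP-D3(BJ)/6-31G(d)//B3LYP-D3(BJ)/def2-SVP in the gas phase. Among the three levels with the shared basis set, one has a reaction energy of 3.9 kcal/mol between the reactant and the product, each at its lowest located minimum, in electronic energy at M06-2X/def2-TZVP//B3LYP-D3(BJ)/def2-SVP in the gas phase and the next a reaction energy of 4.8 kcal/mol between the reactant and the product, each at its lowest located minimum, in electronic energy at PBE0-D3(BJ)/def2-TZVP//B3LYP-D3(BJ)/def2-SVP in the gas phase. The remaining one comes to a reaction energy of 3.5 kcal/mol between the reactant and the product, each at its lowest located minimum, in electronic energy at ωB97M-V/def2-TZVP//B3LYP-D3(BJ)/def2-SVP in the gas phase.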